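`C[C:1](=[O:4])[C@@H:7](c1ccncc1)[SiH3:8]>>C/[C:1]([O:4][SiH3:8])=[CH:7]\c1ccncc1`

`COC(OC)[C@H:7]([SiH3:8])[C:1](C)=[O:4]>>COC(OC)/[CH:7]=[C:1](\C)[O:4][SiH3:8]`

The two reactions shown share their class: either one, taken from left to right as drawn, is a 1,3-shift of a silyl group from carbon to oxygen.

The 4-pyridyl member and the dimethoxymethyl member share one reacting core. On the left-hand side of each, C1 carries a methyl group and is doubly bonded to O4. C1 is also joined to C7, which holds one hydrogen, the silyl silicon Si8 and one other group. On the right-hand side of each, O4 bridges C1 and Si8, and C1 and C7 are the two carbons of a carbon-carbon double bond. The new bond on the right-hand side is Si8-O4, and Si8-C7 is lost. C7-C1 rises to a double bond, and C1-O4 drops to a single bond.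

The one group that differs stands on C7. In the 4-pyridyl member it is a six-membered ring holding one nitrogen, bonded to C7 through the ring carbon opposite that nitrogen. In the dimethoxymethyl member it is a single carbon bearing one hydrogen and two methoxy groups. On both sides of each reaction this group sits directly on C7, an atom whose bonds change, and it is next to C1, with O4 one atom beyond C1.

Reactants and products keep the structures optimised at B3LYP-D3(BJ)/def2-SVP, where their harmonic frequencies are computed as well; right-hand side less left-hand side, taken between the reactant and the product, each at its lowest located minimum: that is either member's reaction energy; only the kind of energy changes; level and medium stay B3LYP-D3(BJ)/def2-SVP and the gas phase; two reaction energies within 1.0 kcal/mol of each other are too close to call; otherwise the more negative one is named as the lower; free energy is meant at 298.15 K, with each molecule as an ideal gas at 1 atm.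

Taken in electronic energy, the reaction energy is -8.5 kcal/mol in the 4-pyridyl member's case and -4.9 kcal/mol in the dimethoxymethyl member's, so that the 4-pyridyl member lies 3.6 kcal/mol lower.

The reaction energies in free energy are -7.4 kcal/mol (the 4-pyridyl member) and -4.4 kcal/mol (the dimethoxymethyl member): a difference of 3.0 kcal/mol, and the 4-pyridyl member lies lower.

On paper, the dimethoxymethyl member's reaction forwards and the 4-pyridyl member's backwards add up to an exchange, whose energy is the dimethoxymethyl member's reaction energy less the 4-pyridyl member's.

Between electronic energy and free energy the shifts in reaction energy are +1.1 kcal/mol for the 4-pyridyl member, +0.5 kcal/mol for the dimethoxymethyl member; that takes the difference from +3.6 kcal/mol to +3.0 kcal/mol: a change of 0.6 kcal/mol.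

The count for this class covers 196 pairs built from 185 reactions: the median shift of a reaction energy is 0.5 kcal/mol in size, the median change of a difference 0.6 kcal/mol; eight in ten differences change by 1.2 kcal/mol or less; a lower member is named in electronic energy in 145 pairs; in free energy that member stays lower in 136, gives way in none, and the call is too close in 9; this pair is part of that count.

Looking ahead to the next pair of this class, carry the difference in electronic energy over unchanged; eight times out of ten the difference in free energy lies within 1.2 kcal/mol of that; the lower member stays the lower in 136 of 145 pairs that can be ranked; single reaction energies are shifted no more than differences in this class: 0.5 kcal/mol against 0.6 kcal/mol in the median; the 1.2 kcal/mol reflects how the differences scatter, not how accurate the harmonic treatment is.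

Held against that rule, this pair's difference changes by 0.6 kcal/mol, within the rule's 1.2 kcal/mol; in electronic energy as in free energy, the lower reaction energy belongs to the 4-pyridyl member.

How often such an estimate holds was counted on some computed cases of the class; for further cases it may hold less often.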